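The question is which bonds change in the step `C[B@H-:3](CC#N)[N+:8](C)=[CH2:5]>>C[B:3](CC#N)[N:8](C)[CH3:5]` and what barrier the calculation gives for it.

In the reactant, B3 bears a methyl group, the hydrogen H3 and a methylene carbon that carries the cyano group, and it has a formal negative charge. N8, its neighbour, bears a methyl group and a formal positive charge, and it has a double bond to the methylene carbon C5. As drawn, from left to right, this step is a hydride shift from boron to carbon in the Lewis adduct of a borane and an imine. The step starts from the Lewis adduct of the borane and the imine, and the B-N bond stays; the saddle point and the path are computed here for that adduct alone, in the gas phase.

C5 has two hydrogens as drawn. In the step, B3-H3 breaks, H3-C5 forms and C5-N8 drops to a single bond. C5 ends as a methyl group on N8, which now bears two of them. B3 is left with three neighbours, and the product has no formal charge on any atom.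

Every barrier here is an electronic energy at B3LYP-D3(BJ)/def2-SVP; the geometries are those optimised in the gas phase, and a solvent model enters by single-point energies on them; as its zero a barrier has the reactant at its lowest located minimum. This step's barrier stands at 31.6 kcal/mol in the gas phase and at 33.6 kcal/mol in a conductor-like polarizable continuum model of acetonitrile: the change of medium shifts the barrier by +2.0 kcal/mol. Taking the 108 counted steps of the class together, the shift of the barrier has +2.7 kcal/mol as its median and +1.9 kcal/mol to +3.3 kcal/mol as the span of eight in ten; this step, itself counted, lies within that span. With a further step of the class in view, to get the barrier in the conductor-like model of acetonitrile, add 2.7 kcal/mol to the one in the gas phase, the margin being 0.8 kcal/mol, the farthest that the span runs from its median; the margin takes up the spread of the shift: how near a continuum model comes to a real solvent is another matter. Taking this step as the case, 31.6 kcal/mol plus 2.7 kcal/mol is 34.3 kcal/mol; computed in the conductor-like model of acetonitrile, the barrier is 33.6 kcal/mol, so that 0.7 kcal/mol lies between the two, inside the margin; with nothing added the gap would be 2.0 kcal/mol.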